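How high is the barrier of this step, and how far does the number differ from level to level?

Look first at what surrounds the reacting atoms in the drawing: `C[N+:7](=[CH2:5])[CH-:9]/[C:10](C)=[C:1](/Cl)[CH3:8]>>C[N:7]([CH3:5])/[CH:9]=[C:10](/C)[C:1](Cl)=[CH2:8]`. C8 is a methyl carbon on C1, and C1 also carries the chlorine. C1 is double-bonded to C10, which bears a methyl group of its own and is joined to C9. C9 carries the formal negative charge and is bonded to N7, which carries the formal positive charge and a methyl group. C5 is the methylene end on N7. Comparing the two sides, H8 leaves C8 and ends on C5: H8-C8 breaks and H8-C5 forms. C8-C1 and C10-C9 each rise to a double bond, while C1-C10 and N7-C5 each drop to a single bond. The product carries neither formal charge. As drawn, from left to right, this step is a [1,6] shift of hydrogen from a methyl group, cis to the dipole on the far carbon of the vinyl group, to the methylene end of a vinyl azomethine ylide, giving an N-methyl-1-aminodiene.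

The saddle point and the minima on both sides were optimised at B3LYP-D3(BJ)/def2-SVP, and every other level here is a single point on those structures. Two questions are open. How high is the barrier at the level of the geometry? And what does each other level do to that number? The setting, unless another is named: electronic energy, B3LYP-D3(BJ)/def2-SVP, the gas phase, with a barrier measured from the reactant at its lowest located minimum.

Take the shifts before the barriers, one functional after another. With B3LYP-D3(BJ)/def2-SVP as the reference, B3LYP/6-31G(d)//B3LYP-D3(BJ)/def2-SVP moves the barrier, counted from the reactant at its lowest located minimum, by no more than 0.3 kcal/mol, in electronic energy in the gas phase: the two values count as about the same. Turning to the next functional, with B3LYP-D3(BJ)/def2-SVP as the reference, PBE0-D3(BJ)/def2-SVP//B3LYP-D3(BJ)/def2-SVP gives a barrier, counted from the reactant at its lowest located minimum, that is 1.5 kcal/mol lower, in electronic energy in the gas phase. For the third functional, with B3LYP-D3(BJ)/def2-SVP as the reference, ωB97X-D/def2-SVP//B3LYP-D3(BJ)/def2-SVP moves the barrier, counted from the reactant at its lowest located minimum, by no more than 0.3 kcal/mol, in electronic energy in the gas phase: the two values count as about the same. Last comes a level with a new functional and a new basis set: with B3LYP-D3(BJ)/def2-SVP as the reference, ωB97M-V/def2-TZVP//B3LYP-D3(BJ)/def2-SVP gives a barrier, counted from the reactant at its lowest located minimum, that is 3.2 kcal/mol higher, in electronic energy in the gas phase.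

Now the barriers themselves, in the same order of levels. The reference is a barrier that comes to 3.6 kcal/mol in electronic energy above the reactant at its lowest located minimum at B3LYP-D3(BJ)/def2-SVP in the gas phase. The first single point gives a barrier that comes to 3.9 kcal/mol in electronic energy above the reactant at its lowest located minimum at B3LYP/6-31G(d)//B3LYP-D3(BJ)/def2-SVP in the gas phase. Next comes a barrier that comes to 2.1 kcal/mol in electronic energy above the reactant at its lowest located minimum at PBE0-D3(BJ)/def2-SVP//B3LYP-D3(BJ)/def2-SVP in the gas phase. After that stands a barrier that comes to 3.9 kcal/mol in electronic energy above the reactant at its lowest located minimum at ωB97X-D/def2-SVP//B3LYP-D3(BJ)/def2-SVP in the gas phase. The list closes with a barrier that comes to 6.8 kcal/mol in electronic energy above the reactant at its lowest located minimum at ωB97M-V/def2-TZVP//B3LYP-D3(BJ)/def2-SVP in the gas phase.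

The reaction energies run through the same levels. For the reference, the calculation finds a reaction energy of -21.9 kcal/mol in electronic energy between the reactant and the product, each at its lowest located minimum at B3LYP-D3(BJ)/def2-SVP in the gas phase. The first single point gives a reaction energy of -23.2 kcal/mol in electronic energy between the reactant and the product, each at its lowest located minimum at B3LYP/6-31G(d)//B3LYP-D3(BJ)/def2-SVP in the gas phase. Next comes a reaction energy of -21.7 kcal/mol in electronic energy between the reactant and the product, each at its lowest located minimum at PBE0-D3(BJ)/def2-SVP//B3LYP-D3(BJ)/def2-SVP in the gas phase. After that stands a reaction energy of -24.9 kcal/mol in electronic energy between the reactant and the product, each at its lowest located minimum at ωB97X-D/def2-SVP//B3LYP-D3(BJ)/def2-SVP in the gas phase. The list closes with a reaction energy of -24.8 kcal/mol in electronic energy between the reactant and the product, each at its lowest located minimum at ωB97M-V/def2-TZVP//B3LYP-D3(BJ)/def2-SVP in the gas phase.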